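How high is the barrier of the step in front of you? Here it is, with the reacting atoms labelled: `c1cc2sc(nc2cc1)/C(=N/OC[C@H:4]([O:6][C:9](=[O:3])C)[CH2:7]N1CCCC1)Cl>>[C:9]([OH:3])(=[O:6])C.c1(nc2c(s1)cccc2)/C(Cl)=N/OC/[CH:4]=[CH:7]/N1CCCC1`. The reaction is a loss of acetic acid from an acetate.

Read the left side with me. C9 is the carbonyl carbon of the acetate: it has a double bond to O3 and a single bond to O6. O6 is joined to C4. C4 bears a methylene group, and from that group an oxygen runs on to a nitrogen, a chlorine-bearing carbon and a fused ring system. None of those atoms is labelled. C4 is bonded to C7, and C7 carries H7, a second hydrogen and a ring nitrogen. That nitrogen belongs to a ring of five atoms.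

Now compare the right side. What has to change? O6-C4 breaks, C7-H7 breaks and O3-H7 forms. C9-O3 becomes single, C9-O6 turns into a double bond, and C4-C7 becomes a double bond.

What do you ask next? How far is O6 from C4 at the saddle point? Is H7 nearer to C7 or to O3 there?

Take the two bonds that break: the calculation gives O6-C4 measuring 1.45 Å at the path's start and C7-H7 measuring 1.10 Å at the path's reactant end. And at the transition state? The optimised structure has lengths of 1.40 Å for O3-H7 and 2.06 Å for O6-C4 and 1.28 Å for C7-H7 in the transition structure. Acetic acid, for comparison, has O3-H7 at 0.98 Å in the path's last minimum.

For the next question, the Wiberg bond orders are those of GFN2-xTB. How far has each bond changed at the transition state? The two bonds that break show O6-C4 with a bond order of 0.27 at the saddle point and C7-H7 with a bond order of 0.48. The new bond to hydrogen comes with O3-H7 with a bond order of 0.30. Around C9, you find C9-O3 with a bond order of 1.42 and C9-O6 with a bond order of 1.48. The carbon-carbon link shows C4-C7 with a bond order of 1.35.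

Now back to the opening question. For the energies, the measure is gas-phase electronic energy, from the reactant-side minimum. Both geometries and energies come from a neural network potential, OrbMol v2. The potential approximates ωB97M-V with def2-TZVPD. Electronic energies were corrected by a small network taught on like steps at the potential's target DFT level. The answer is an activation barrier of 52.2 kcal/mol. And how do the two sides compare in energy? The computation finds a 0.9 kcal/mol reaction energy, from start to end of the path, with the products still together as one complex. The barrier comes from a single starting conformer. Electronic energies hold no zero-point energy, and a hydrogen moves in this step.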